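`Brc1ccc(S[C:3]([O:2][CH2:8][CH:6]=[CH2:1])=[S:9])cc1>>Brc1ccc(S[C:3](=[O:2])[S:9][CH2:1][CH:6]=[CH2:8])cc1`

`CC(=O)c1ccc(S[C:3]([O:2][CH2:8][CH:6]=[CH2:1])=[S:9])cc1>>CC(=O)c1ccc(S[C:3](=[O:2])[S:9][CH2:1][CH:6]=[CH2:8])cc1`

Each of the two reactions drawn here, read from left to right, is a [3,3] rearrangement of an O-allylic thiono compound to the S-allylic thiolo compound, drawn as one step.

The single change between the two structures is the group on the aryl ring, at the ring carbon opposite the one bonded to sulfur: the 4-bromophenyl member has a bromine atom there, and the 4-acetylphenyl member has an acetyl group, a ketone carbonyl with a methyl on it. Everything else is the same in both.

Each starting molecule is built around the carbon C3, which has three bonds to heteroatoms: a double bond to the sulfur S9, a single bond to the oxygen O2, and a single bond to a further sulfur that carries the aryl ring. O2 bears an allyl group, which runs from the methylene carbon C8 through C6 to the terminal alkene carbon C1.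

In both reactions, S9-C1 forms and O2-C8 breaks. C3-O2 rises to a double bond and S9-C3 drops to a single bond. C8-C6 rises to a double bond and C6-C1 drops to a single bond. These changes involve six atoms: S9, C3, O2, C8, C6 and C1.

The changed group sits on none of these atoms and next to none of them. It is further off, and the connection from C3 runs through the unlabelled sulfur and across the aryl ring, which stays as drawn.

In the products, C3 has a double bond to O2 and single bonds to both sulfurs. The aryl ring remains on its sulfur, and S9 now carries the allyl group through C1, with the alkene between C6 and C8.

All barriers here are electronic energies from one level, B3LYP-D3(BJ)/def2-SVP; the two barriers have the same kind of zero: the reactant at its lowest located minimum; no lower barrier is named where the two lie within 1.0 kcal/mol; one set of geometries, from the gas phase, serves both media.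

In the gas phase the barrier is 26.4 kcal/mol for the 4-bromophenyl member and 24.8 kcal/mol for the 4-acetylphenyl member: the two lie 1.6 kcal/mol apart, and the 4-acetylphenyl member has the lower barrier.

In a conductor-like polarizable continuum model of toluene the calculation gives 25.1 kcal/mol for the 4-bromophenyl member and 23.8 kcal/mol for the 4-acetylphenyl member: the 4-acetylphenyl member has the lower barrier, by 1.3 kcal/mol.

The barriers move by -1.3 kcal/mol for the 4-bromophenyl member and by -1.0 kcal/mol for the 4-acetylphenyl member between the gas phase and the conductor-like model of toluene; with its sign, as the 4-acetylphenyl member's barrier less the 4-bromophenyl member's, the gap reads -1.6 kcal/mol and then -1.3 kcal/mol: a move of 0.3 kcal/mol.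

With 143 pairs of 121 reactions of this class counted, the sizes of the moves have these medians: 0.9 kcal/mol for a barrier, 0.3 kcal/mol for a gap; for eight of ten gaps the move is 0.7 kcal/mol or less; counted over the 79 pairs whose gap is called in the gas phase: the same order in the conductor-like model of toluene in 72, the other order in none, too close to call in 7; this pair is among those counted.

With a further pair of the class in view, carry the gap over from the gas phase to the conductor-like model of toluene unchanged and allow 0.7 kcal/mol, which covers eight cases of ten; a single barrier is another matter: its median move, 0.9 kcal/mol, is at least twice the gap's, 0.3 kcal/mol; how true the continuum model is lies outside these numbers.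

For this pair the gap's move is 0.3 kcal/mol: within the 0.7 kcal/mol that covers eight cases of ten; the 4-acetylphenyl member has the lower barrier in the gas phase and in the conductor-like model of toluene alike: the order holds.

How often such an estimate holds was counted on some computed cases of the class; for further cases it may hold less often.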